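In `C=[N:5][CH:4]1OC[CH2:1][O:2]1>>C=[N:5][CH2:1]CO[CH:4]=[O:2]`, C1-N5 forms, C1-O2 breaks and C4-N5 breaks. This step is classed by the bonds that change in it: a carbon-nitrogen bond forms, a carbon-nitrogen bond breaks, a carbon-oxygen bond breaks and a carbon-oxygen single bond becomes a double bond; the other members are steps that start from one molecule, taken from two public data sets and computed anew, that share this pattern. Membership goes by the changing bonds and by which of them share an atom, not by what else the molecule bears; the largest member has 10 non-hydrogen atoms.

The reactant `C=[N:5][CH:4]1OC[CH2:1][O:2]1` is a dioxolane: a saturated five-membered ring built from C4, O2, C1, a further methylene carbon and a further, unlabelled oxygen. C4 stands between the two ring oxygens and bears one hydrogen and N5. N5 is an imine nitrogen, singly bonded to C4 and doubly bonded to a methylene end. C1 is a ring methylene carbon, bonded to O2 and to the unlabelled methylene carbon. At the saddle point the reacting atoms C1, O2, C4 and N5 form a ring of four atoms. The product `C=[N:5][CH2:1]CO[CH:4]=[O:2]` is an open chain, and the dioxolane ring is lost. New in it is a formate ester: C4-O2 rises to a double bond, and C4 bears that oxygen, its hydrogen and the unlabelled oxygen. Also new is the C1-N5 bond, which places the imine nitrogen on a carbon with two hydrogens.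

Both barriers are electronic energies in the gas phase, counted from the minimum at the reactant end of the path, on geometries from B3LYP-D3(BJ)/def2-SVP. Between B3LYP-D3(BJ)/def2-SVP and ωB97M-V/def2-TZVP this step's barrier moves by +5.1 kcal/mol: from 70.5 kcal/mol to 75.6 kcal/mol. Among the 128 steps of its class computed alike the median move is +1.0 kcal/mol; between -1.4 kcal/mol and +4.9 kcal/mol lie eight of ten: this step lies over the upper end of that span. The class's median move, +1.0 kcal/mol, is smaller than the allowance, so it is the allowance that counts; for a next step of this class computed alike, add the class's median to its barrier at B3LYP-D3(BJ)/def2-SVP and allow 3.9 kcal/mol either way for the barrier at ωB97M-V/def2-TZVP: the sum lay that near in eight of ten or more of the steps counted. If nothing is added, this step's barrier at B3LYP-D3(BJ)/def2-SVP is 5.1 kcal/mol off the one at ωB97M-V/def2-TZVP; the sum with the median, 71.5 kcal/mol, is 4.1 kcal/mol off, outside the allowance. This step is itself among the 128 steps counted.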